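`CC(C=O)O[C-:9]=[NH2+:6].[H][H]`

Question: how does dihydrogen add to the carbon C9 of `CC(C=O)O[C-:9]=[NH2+:6]`, what does the transition state look like, and how high is the barrier?

As drawn, C9 carries a formal negative charge and only two neighbours: the nitrogen N6, a positively charged amino group drawn with a double bond to C9, and an oxygen that links C9 to a carbon bearing a methyl group and an aldehyde group. For the names used below, partner A is `CC(C=O)O[C-:9]=[NH2+:6]`, which bears N6 and C9, and partner B is `[H][H]`, which bears Ha and Hb. The product is `CC(C=O)O[CH2:9][NH2:6]`. To get there, C9-Ha forms, C9-Hb forms and Ha-Hb breaks, and C9 ends as a methylene carbon between the oxygen and an uncharged amino group.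

The forecaster reasoned that C9 is a carbene carbon fed by the lone pairs of both heteroatom neighbours. It reasoned that this filling of the empty orbital on C9 would weaken the uptake of electrons from the bond between the two hydrogens, so that donation from the lone pair on C9 would have to carry the reaction. The forecaster concluded that the barrier should lie above that of a carbene with only carbon substituents. It expected a late transition state, with Ha-Hb already stretched while C9-Ha would still be long. The forecaster inferred that the breaking bond would have lost much of its bonding while C9-Ha would have built up only a small share.

How do the three reacting atoms stand at the saddle point? The optimised structure has C9-Ha at 1.94 Å and C9-Hb at 1.15 Å and Ha-Hb at 1.25 Å at the transition state. On the distance from carbon to Ha, the forecast of 1.45 Å for C9-Ha was 0.49 Å too short. For the bond inside partner B, the forecast of 1.05 Å for Ha-Hb was 0.20 Å too short.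

How far has each bond come? Here bond orders are Wiberg bond orders in the IAO basis and charges are IAO charges, at B3LYP-D3(BJ)/def2-SVP. By this count Ha-Hb stands at 82% of its change in bond order at the transition state, and C9-Ha stands at 51% of its change in bond order. The blind forecast that Ha-Hb would be further along than C9-Ha at the transition state holds: Ha-Hb is further along than C9-Ha at the transition state. The other new bond appears as C9-Hb with a bond order of 0.75 at the transition state, and the transition state is late.

How high is the barrier? For what comes now, energies are given in electronic energy at ωB97M-V/def2-TZVP//B3LYP-D3(BJ)/def2-SVP in the gas phase, unless something else is named, and a barrier is counted from the separated molecules. The calculation finds a barrier in electronic energy above the separated molecules at ωB97M-V/def2-TZVP//B3LYP-D3(BJ)/def2-SVP in the gas phase that comes to 40.7 kcal/mol. Regarding the height, the blind forecast of 28.0 kcal/mol for the barrier in electronic energy above the separated molecules at ωB97M-V/def2-TZVP//B3LYP-D3(BJ)/def2-SVP in the gas phase was 12.7 kcal/mol too low.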